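`O=[N+]([O-])c1cccc([C@H:3]2[CH:2]=[CH:5][CH2:8][S@:1](=O)[O:9]2)c1>>O=[N+]([O-])c1cccc(/[CH:3]=[CH:2]/[CH:5]=[CH2:8])c1.O=[S:1]=[O:9]`

`O=[S@:1]1[CH2:8][CH:5]=[CH:2][C@H:3](Cc2ccccc2)[O:9]1>>O=[S:1]=[O:9].c1ccc(C/[CH:3]=[CH:2]/[CH:5]=[CH2:8])cc1`

Read from left to right, both reactions drawn here are of one class: each is a retro-hetero-Diels-Alder loss of sulfur dioxide from a sultine to a diene.

The single change between the two structures is the group on C3. The 3-nitrophenyl member has an aromatic ring bonded directly to C3, with a nitro group meta to the point of attachment; the benzyl member has a methylene group linking C3 to an unsubstituted phenyl ring. Both reactants are built on a six-membered ring that runs S1, O9, C3, C2, C5, C8 and back to S1. C2 and C5 are joined by a double bond, C8 is a methylene carbon, C3 bears one hydrogen, and S1 bears a further oxygen outside the ring.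

In both members two bonds break: C8-S1 and C3-O9. The ring opens at these two places, and nothing new is joined between atoms that were apart in the reactant. C5-C2 drops to a single bond. C2-C3 rises to a double bond, and so does C8-C5. O9-S1 also rises to a double bond. The varied group stands directly on C3, an atom that loses a bond.

The products are sulfur dioxide, made up of S1, O9 and the further oxygen, and a diene whose chain runs C3, C2, C5, C8. That chain ends in a methylene at C8, and its C2-C3 double bond is drawn trans.

At 1.0 kcal/mol or less a gap counts as too close to call; both members' barriers are counted from the reactant at its lowest located minimum; both media are asked on one set of geometries, optimised in the gas phase; the barriers are told in electronic energy, all of them at B3LYP-D3(BJ)/def2-SVP.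

The 3-nitrophenyl member comes to a barrier of 15.9 kcal/mol in the gas phase, the benzyl member to one of 18.7 kcal/mol; between the two lies a gap of 2.8 kcal/mol, the 3-nitrophenyl member being the lower.

The barriers in a conductor-like polarizable continuum model of toluene are 15.9 kcal/mol for the 3-nitrophenyl member and 19.0 kcal/mol for the benzyl member; between the two lies a gap of 3.1 kcal/mol, the 3-nitrophenyl member being the lower.

Set against the gas phase, the conductor-like model of toluene moves the 3-nitrophenyl member's barrier by 0.0 kcal/mol and the benzyl member's by +0.3 kcal/mol: the gap (the benzyl member's barrier less the 3-nitrophenyl member's) goes from +2.8 kcal/mol to +3.1 kcal/mol and so moves by 0.3 kcal/mol.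

Taking the counted pairs of the class together, 240 pairs of 221 reactions, 0.3 kcal/mol is the median size of a barrier's move and 0.2 kcal/mol that of a gap's; eight of ten gaps move by 0.4 kcal/mol or less; among the 117 pairs with a called gap in the gas phase the order is the same in the conductor-like model of toluene for 112, the other way round for none and too close to call for 5; the count holds this pair too.

Turning to a further pair of the class, the gap in the gas phase stands for the gap in the conductor-like model of toluene, give or take 0.4 kcal/mol in eight cases of ten; against a gap's 0.2 kcal/mol, a barrier's own median move is 0.3 kcal/mol: more, but not twice as much; none of these numbers says how accurate the continuum model is.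

This pair's gap moves by 0.3 kcal/mol, within the 0.4 kcal/mol that eight of ten keep; and the order stands: the lower barrier is the 3-nitrophenyl member's in the gas phase and in the conductor-like model of toluene.

How often such an estimate holds was counted on some computed cases of the class; for further cases it may hold less often.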